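`O=[C:6]([OH:1])[CH:2]1CC[C:5]1=[O:8]`

O8-H1 forms, while O1-H1 breaks and C2-C6 breaks. These are the changes that turn `O=[C:6]([OH:1])[CH:2]1CC[C:5]1=[O:8]` into `C1C[CH:2]=[C:5]1[OH:8]` and `O=[C:6]=[O:1]`. In the starting acid the carboxyl carbon C6 hangs on the ring carbon C2, and C2 is the neighbour of the ketone carbon C5, which bears O8. The hydrogen H1 sits on the acid oxygen O1.

What else has to change in the drawn structures? C6-O1 rises to a double bond, and this turns the carboxyl group into carbon dioxide. C2-C5 rises to a double bond inside the four-membered carbocycle. C5-O8 drops to a single bond, and the ketone oxygen ends as the hydroxyl oxygen of an enol.

How are the atoms arranged where all this happens? At the saddle point the reacting atoms O1, H1, O8, C5, C2 and C6 form a ring of six atoms. The hydrogen passes from one oxygen to the other on one side of that ring, and the carbon-carbon bond opens on the other side.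

Where do the geometries come from? The saddle point and the minima on both sides of it were optimised at B3LYP-D3(BJ)/def2-SVP in the gas phase. The three other levels are single points on those structures. As a convention for what comes next, energies are given in electronic energy at B3LYP-D3(BJ)/def2-SVP in the gas phase, unless something else is named, and a barrier is counted from the minimum at the reactant end of the path.

How high is the climb to this saddle point, and what does a change of level do to that number? The shifts come before the barriers themselves, with the geometry's own level as the starting point each time.

What happens when the same functional and basis set are used with the dispersion term left out? In the calculation, going from B3LYP-D3(BJ)/def2-SVP to B3LYP/def2-SVP//B3LYP-D3(BJ)/def2-SVP, in electronic energy in the gas phase, moves the barrier, counted from the minimum at the reactant end of the path, by 0.0 kcal/mol, which counts as about the same.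

What does the next level do, which changes the functional and the basis set at once? For this saddle point, going from B3LYP-D3(BJ)/def2-SVP to M06-2X/def2-TZVP//B3LYP-D3(BJ)/def2-SVP, in electronic energy in the gas phase, raises the barrier, counted from the minimum at the reactant end of the path, by 2.8 kcal/mol.

And the remaining level, with the same basis set as the one just named? Here going from B3LYP-D3(BJ)/def2-SVP to ωB97M-V/def2-TZVP//B3LYP-D3(BJ)/def2-SVP, in electronic energy in the gas phase, raises the barrier, counted from the minimum at the reactant end of the path, by 3.8 kcal/mol.

Which barriers stand behind these shifts? Taken in the same order of levels, the barrier in electronic energy above the minimum at the reactant end of the path in the gas phase, always with the saddle point and the minima on both sides as optimised at B3LYP-D3(BJ)/def2-SVP, comes to 25.9 kcal/mol at B3LYP-D3(BJ)/def2-SVP, 25.9 kcal/mol at B3LYP/def2-SVP, 28.7 kcal/mol at M06-2X/def2-TZVP and 29.7 kcal/mol at ωB97M-V/def2-TZVP.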